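Which bonds have to be made and broken in `C[N-:5][N+:9]#[C:7]C(F)(F)F.C[C@@H](C(F)(F)F)[CH:1]=[O:6]>>C[C@@H](C(F)(F)F)[C@@H:1]1[N:5](C)[N:9]=[C:7](C(F)(F)F)[O:6]1`, and what barrier does the calculation give for that change?

Two bonds have to be made, C7-O6 and N5-C1, and none of the drawn bonds breaks outright. O6-C1 drops to a single bond, and C7-N9 drops to a double bond. The step drawn here, read from left to right, is a 1,3-dipolar cycloaddition of a nitrile imine to a carbonyl group. Take the two molecules in turn. In `C[N-:5][N+:9]#[C:7]C(F)(F)F` a chain runs from N5 through N9 to C7. N5 carries a methyl group and the formal negative charge, N9 carries the formal positive charge and is triple-bonded to C7, and C7 bears a trifluoromethyl group. In `C[C@H]([CH:1]=[O:6])C(F)(F)F` the reacting unit is an aldehyde: C1 is double-bonded to O6 and bears one hydrogen and a side chain. The side chain is attached through a stereocentre that holds a methyl group, a trifluoromethyl group and a hydrogen. At the saddle point the reacting atoms form a ring of five atoms. The product `C[C@H]([C@H:1]1[O:6][C:7](C(F)(F)F)=[N:9][N:5]1C)C(F)(F)F` has a new five-membered ring, and both formal charges are gone. C1 is a new stereocentre that bears O6, N5, a hydrogen and the side chain. N5 bears its methyl group, N9 and C1, while C7 bears O6, the trifluoromethyl group and a double bond to N9.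

Geometries from B3LYP-D3(BJ)/def2-SVP; on them electronic energies in the gas phase, barriers from the separated molecules. The barrier of this step: 2.0 kcal/mol at B3LYP-D3(BJ)/def2-SVP; 7.0 kcal/mol at ωB97M-V/def2-TZVP; the move, +5.0 kcal/mol. The 46 steps of its class computed alike show +2.5 kcal/mol in the median for that change, eight of ten between +1.6 kcal/mol and +4.6 kcal/mol: this step lies over the upper end of that span. For a next step computed alike expect the barrier at ωB97M-V/def2-TZVP within 2.1 kcal/mol of its barrier at B3LYP-D3(BJ)/def2-SVP plus the class's median: in the class itself that held for eight of ten or more of the steps. If nothing is added, this step's barrier at B3LYP-D3(BJ)/def2-SVP is 5.0 kcal/mol off the one at ωB97M-V/def2-TZVP; once the median is added the distance is 2.5 kcal/mol (the sum: 4.5 kcal/mol): outside the allowance. This step is itself among the 46 steps counted.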